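`C[N:9]=[O:1].N[CH:5]=[O:4]`

Four atoms carry the whole change: N9, O1, C5 and O4, and at the saddle point these reacting atoms form a ring of four. What do the drawn structures say before any energy is asked for? The nitroso compound `C[N:9]=[O:1]` brings the double bond N9-O1, and the amide `N[CH:5]=[O:4]` brings the carbonyl bond C5-O4. In the product `C[N:9]1[O:1][CH:5](N)[O:4]1` each partner has been joined to the other at both ends. N9-O4 forms, and O1-C5 forms. N9-O1 drops to a single bond, and C5-O4 drops to a single bond. The methyl group stays on N9 and the amino group stays on C5; neither takes part in the change.

What has to be fixed before a barrier can be quoted at all? The kind of energy, its zero, and the level at which the structures were found: what follows is electronic energy at B3LYP-D3(BJ)/def2-SVP in the gas phase wherever nothing else is named, with each barrier counted from the separated molecules.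

How high, then, is the climb to the saddle point, and how much does the answer depend on the level that is asked? At the geometry's own level the calculation finds a barrier of 48.6 kcal/mol in electronic energy above the separated molecules at B3LYP-D3(BJ)/def2-SVP in the gas phase. The other two levels are single points on the same optimised structures, saddle point and minima alike. With the next level in line, the step shows a barrier of 51.2 kcal/mol in electronic energy above the separated molecules at B3LYP/def2-SVP//B3LYP-D3(BJ)/def2-SVP in the gas phase. The third level returns a barrier of 49.7 kcal/mol in electronic energy above the separated molecules at ωB97M-V/def2-TZVP//B3LYP-D3(BJ)/def2-SVP in the gas phase.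

Which way does each of these two levels move the number, and by how much? Taking them in the same order, set against B3LYP-D3(BJ)/def2-SVP, B3LYP/def2-SVP//B3LYP-D3(BJ)/def2-SVP raises the barrier, counted from the separated molecules, by 2.7 kcal/mol, both in electronic energy in the gas phase. As for the third level, set against B3LYP-D3(BJ)/def2-SVP, ωB97M-V/def2-TZVP//B3LYP-D3(BJ)/def2-SVP raises the barrier, counted from the separated molecules, by 1.1 kcal/mol, both in electronic energy in the gas phase.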